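`[CH:1]#[N+:8][S-:2].C[C:9](C)=[CH:5]CC#N>>C[C:9]1(C)[CH:1]=[N:8][S:2][C@@H:5]1CC#N`

`[CH:1]#[N+:8][S-:2].C[C:9](C)=[CH:5]c1ccccc1Cl>>C[C:9]1(C)[CH:1]=[N:8][S:2][C@@H:5]1c1ccccc1Cl`

The two reactions drawn here belong to one class: read from left to right, each is a 1,3-dipolar cycloaddition of a nitrile sulfide to an alkene.

The single change between the two structures is the group on C5 of the alkene: a methylene carrying a cyano group in the cyanomethyl member, and a benzene ring with a chlorine next to its point of attachment in the 2-chlorophenyl member. Everything else is shared. The nitrile sulfide is the same small molecule in both: C1 carries one hydrogen and is triple-bonded to N8, which bears the positive charge, and N8 is bonded to S2, which bears the negative charge. The alkene has its double bond between C9, which holds two methyl groups, and C5, which holds one hydrogen and the changed group. In both reactions two bonds form, C1-C9 and S2-C5. C9-C5 drops to a single bond, and C1-N8 ends as a double bond. The changed group sits directly on a reacting atom: C5 gains its bond to S2. Each product is a five-membered ring of three carbons, one nitrogen and one sulfur. In it C9 keeps its two methyl groups, and C5, drawn as a stereocentre, keeps the changed group.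

Which barrier is the lower is said only for gaps over 1.0 kcal/mol; either member's barrier starts from the separated molecules; each structure is the one optimised at B3LYP-D3(BJ)/def2-SVP, whatever the level of its energy; the kind of energy and the medium stay the same throughout: electronic energy, in the gas phase.

At B3LYP-D3(BJ)/def2-SVP the calculation gives 5.8 kcal/mol for the cyanomethyl member and 5.9 kcal/mol for the 2-chlorophenyl member; the gap, 0.1 kcal/mol, is too close to call.

At ωB97M-V/def2-TZVP one finds a barrier of 10.6 kcal/mol for the cyanomethyl member and of 12.0 kcal/mol for the 2-chlorophenyl member: the cyanomethyl member has the lower one, by 1.4 kcal/mol.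

Set against B3LYP-D3(BJ)/def2-SVP, ωB97M-V/def2-TZVP moves the cyanomethyl member's barrier by +4.8 kcal/mol and the 2-chlorophenyl member's by +6.1 kcal/mol; the gap, the 2-chlorophenyl member's barrier less the cyanomethyl member's, goes from +0.1 kcal/mol to +1.4 kcal/mol: a move of 1.3 kcal/mol.

For the 522 pairs counted in this class, which 364 reactions make up, the same change of level moves a barrier by 5.1 kcal/mol in the median and a pair's gap by 0.4 kcal/mol, sizes without sign; eight of ten gaps move by 0.8 kcal/mol or less; of the 284 pairs whose gap is called at B3LYP-D3(BJ)/def2-SVP, the order is kept at ωB97M-V/def2-TZVP by 243, turned round by none and too close to call for 41; this pair is one of those counted.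

As for a further pair of this class, the gap at ωB97M-V/def2-TZVP is estimated as the gap at B3LYP-D3(BJ)/def2-SVP, plus or minus 0.8 kcal/mol in eight cases of ten; the barriers themselves move at least twice as far: 5.1 kcal/mol in the median against 0.4 kcal/mol; these numbers leave aside how near either level comes to the truth.

Worked on this pair: a move of 1.3 kcal/mol, beyond the 0.8 kcal/mol that eight of ten keep; the order of the two is too close to call at B3LYP-D3(BJ)/def2-SVP and called at ωB97M-V/def2-TZVP, with the cyanomethyl member the lower.

How often such an estimate holds was counted on some computed cases of the class; for further cases it may hold less often.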